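The bonds to be made and broken carry their labels in this reaction: `[H]/N=[C:2](/C)[C:8](=O)[NH:4]O>>[H]/N=[CH:2]/C.O=[C:8]=[N:4]O`. Its class: steps of two public data sets, computed anew, in which bonds between the same elements form, break and change their order in the same pattern.

C2-H4 has to be made, N4-H4 and C8-C2 have to be broken, and N4-C8 rises to a double bond. The starting molecule, `[H]/N=[C:2](/C)[C:8](=O)[NH:4]O`, has two functional ends joined through C8-C2. At one end stands an imine carbon, C2: it carries a methyl group and is double-bonded to a nitrogen that bears a hydrogen. At the other end stands an amide carbon, C8: it carries a doubly bonded oxygen and is single-bonded to N4. N4 is the amide nitrogen, and besides C8 it bears the hydrogen H4 and a hydroxyl group. As drawn, the oxygen on C8, the hydroxyl group on N4, the methyl group on C2 and the imine double bond are unchanged on both sides of the arrow.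

H4 starts on N4 and has to end on C2, the carbon that gives up its bond to C8. C2 and N4 are not bonded to each other in the reactant; C8 stands between them. At the saddle point, the reacting atoms C2, C8, N4 and H4 form a ring of four atoms.

The molecule comes apart into two fragments. In `[H]/N=[CH:2]/C`, C2 now bears the former H4 where C8 used to be. In `O=[C:8]=[N:4]O`, C8 now has double bonds to its oxygen and to N4, and N4 keeps its hydroxyl group and has lost its hydrogen.

The geometries come from B3LYP-D3(BJ)/def2-SVP; the barriers, electronic energies in the gas phase, count from the minimum at the reactant end of the path. The barrier of this step: 75.9 kcal/mol at B3LYP/def2-SVP; 76.2 kcal/mol at B3LYP-D3(BJ)/def2-SVP; the move, +0.3 kcal/mol. Eight of ten of the 175 steps of its class computed alike show a move between -0.5 kcal/mol and +0.6 kcal/mol, with a median of 0.0 kcal/mol: this step lies inside that span. The class's median move, 0.0 kcal/mol, is small: what counts on a next step of this class computed alike is the allowance: the barrier at B3LYP/def2-SVP with the median added came within 0.6 kcal/mol of the barrier at B3LYP-D3(BJ)/def2-SVP in eight of ten or more of these steps. This step's own sum, 75.9 kcal/mol, misses its barrier at B3LYP-D3(BJ)/def2-SVP by 0.3 kcal/mol: within the allowance; taken as it is, the barrier at B3LYP/def2-SVP misses that at B3LYP-D3(BJ)/def2-SVP by 0.3 kcal/mol; this step is itself among the 175 steps counted.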